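On the left of `C[C:7](=[O:8])/[CH:2]=[C:9](/c1cccnc1)[CH3:5]>>C/[C:7]([OH:8])=[CH:2]/[C:9](c1cccnc1)=[CH2:5]`, C7 is the carbonyl carbon of a methyl ketone, carrying a methyl group and O8. Next to it stands C2, which bears one hydrogen and is joined to C9 by the double bond of the enone. C9 carries the methyl carbon C5, with H5 among its three hydrogens, and a pyridine ring whose nitrogen lies two bonds from the attachment carbon. Across the double bond between C2 and C9, that ring is drawn trans to C7. The step drawn here, read from left to right, is a [1,5] sigmatropic shift of hydrogen from a methyl group, cis to the carbonyl group, to the oxygen of an enone or enal, giving a dienol. The C5-H5 bond breaks and the H5-O8 bond forms. C7-O8 drops to a single bond and C2-C7 rises to a double bond; C9-C2 drops to a single bond and C5-C9 rises to a double bond. The product, `[CH2:5]=[C:9](/[CH:2]=[C:7](/C)[OH:8])c1cccnc1`, has a hydroxyl group on C7 and a methylene end on C9, and O8 is drawn cis to C9 across the new double bond between C2 and C7. Electronic energies in the gas phase, barriers from the reactant at its lowest located minimum; both levels on geometries from B3LYP-D3(BJ)/def2-SVP. +1.0 kcal/mol: by so much this step's barrier moves from B3LYP-D3(BJ)/def2-SVP, 26.3 kcal/mol, to B3LYP-D3(BJ)/def2-TZVP, 27.3 kcal/mol. The 225 steps of its class computed alike show +1.1 kcal/mol in the median for that change, eight of ten between +0.7 kcal/mol and +1.7 kcal/mol: this step lies inside that span. On a next step computed alike the B3LYP-D3(BJ)/def2-SVP barrier and the class's median together estimate the barrier that B3LYP-D3(BJ)/def2-TZVP would give, allowance 0.6 kcal/mol: no fewer than eight of ten counted steps lay within the allowance. Left as they are, this step's two barriers are 1.0 kcal/mol apart; adding the median gives 27.4 kcal/mol and leaves 0.1 kcal/mol: within the allowance. This step is one of the 225 steps counted.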